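I start with the drawing. The step is `CC[N+:5](=[CH2:6])[O-:4].O=[N+]([O-])/[CH:2]=[CH:3]/C(F)(F)F>>CC[N:5]1[CH2:6][C@H:3](C(F)(F)F)[C@@H:2]([N+](=O)[O-])[O:4]1`. On the left stands `CC[N+:5](=[CH2:6])[O-:4]`. N5 carries an ethyl group and is bonded to O4 and to C6. N5 bears a formal positive charge and O4 a formal negative one. C6 is a methylene end, with two hydrogens and no other group. Next I take `O=[N+]([O-])/[CH:2]=[CH:3]/C(F)(F)F`. C2 and C3 are joined by a double bond. C2 carries the nitro group and one hydrogen. C3 carries the trifluoromethyl group and one hydrogen.

The step drawn here, read from left to right, is a 1,3-dipolar cycloaddition of a nitrone to an alkene.

I read off what has to change. C6-C3 forms. O4-C2 forms. So two bonds form, and they join the two molecules. C6-N5 drops to a single bond. C3-C2 drops to a single bond. On the right, five atoms make up the new ring: N5, C6, C3, C2 and O4. C6 ends up on the carbon with the trifluoromethyl group. O4 ends up on the carbon with the nitro group. The ethyl group stays on N5. The drawing tells me all of this. It leaves open how the path runs.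

Now I turn to the calculation, and I fix its terms. The level is B3LYP-D3(BJ)/def2-SVP in the gas phase, the energies are given in electronic energy and a barrier is counted from the complex of the two partners, unless something else is named. Bond orders are Wiberg bond orders in the IAO basis. The transition state followed here is endo, with the nitro group as the reference group.

Where does the transition state lie? The transition state is reached at 44% of the stretch of the path in which the bonds change. I look at C6-C3 and O4-C2 at that point. 44% into the stretch of the path in which the bonds change, the electronic energy at B3LYP-D3(BJ)/def2-SVP in the gas phase stands at 7.6 kcal/mol above the complex of the two partners; C6-C3 is 2.07 Å long (bond order 0.46), O4-C2 is 2.17 Å long (0.30).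

I take the height of this saddle point next. The climb comes out as a 7.6 kcal/mol barrier at B3LYP-D3(BJ)/def2-SVP in the gas phase, in electronic energy, above the complex of the two partners. Beside it stands an 11.5 kcal/mol barrier at ωB97M-V/def2-TZVP//B3LYP-D3(BJ)/def2-SVP in the gas phase, in electronic energy, above the complex of the two partners.

How far have the two forming bonds come at the transition state? The two forming bonds have made 35% of their change in bond order at the transition state, on average: by that measure (under 40% early, over 60% late) it is early; where it lies on the way, in per cent of the stretch, is another measure.

Which of the two has come further? C6-C3 is further along than O4-C2 at the transition state.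

Do they change together or one after the other? Along the path O4-C2 lags behind C6-C3. I take each bond in turn. C6-C3 has made half of its change by 47% of the stretch of the path in which the bonds change. O4-C2 has made half of its change by 69% of that stretch. The path has a single stage.

I go on along the path and read C6-C3 and O4-C2 again. 100% into the stretch of the path in which the bonds change, the electronic energy at B3LYP-D3(BJ)/def2-SVP in the gas phase stands at 18.6 kcal/mol below the complex of the two partners; C6-C3 is 1.58 Å long (bond order 0.94), O4-C2 is 1.46 Å long (0.94). The path goes on beyond the point at 100% of that stretch: the energy there is still 7.1 kcal/mol above the minimum at the product end of the path. The step as a whole carries a reaction energy of -25.7 kcal/mol at B3LYP-D3(BJ)/def2-SVP in the gas phase, in electronic energy, between the minima at the two ends of the path.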